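Take `C1(=NOCC)C[CH2:3][N:4]([CH2:6]C1)[C:1]([c:2]1oc([N+]([O-])=O)c[cH:5]1)=[O:7]` and start at the ethyl group. Its oxygen leads to the oxime nitrogen, which is joined to a carbon of a six-membered ring. From that ring carbon, two arms of methylene groups run out, one through C3 and the other through C6, and they meet at the ring nitrogen N4. N4 carries the carbonyl carbon C1, which holds O7 and is bonded to C2 of a furan ring. C5 stands next to C2 in that ring, and a nitro group sits on the carbon at the far side of the furan oxygen. The walk ends at the moving part, the bond C1-N4. What happens here is a rotation about the carbon-nitrogen bond in a tertiary amide. The calculation follows this single turn from one drawn form to its twin. The coordinates and energies were produced by a neural network potential, OrbMol v2.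

The forecaster began at the bond from C1 to N4, gave it partial double-bond character from the lone pair of N4 feeding into the carbonyl, and priced the barrier as the resonance lost on turning. The methylenes C3 and C6 made N4 a good donor, much as in a simple dialkyl amide, and the bare gas-phase setting offered nothing to stabilise the polar ground state, which the forecaster took to point to a fairly high barrier, mistakenly in the case of the gas phase, where amide barriers are lower than in polar solvents. The furan pulled two ways: as an aromatic group it competed for the carbonyl and added crowding where the side of C5 met a methylene, yet the nitro group left the ring poor in electrons and the carbonyl hungrier for the nitrogen lone pair. The forecaster therefore settled on a barrier near that of an ordinary aromatic amide, perhaps slightly higher. The oxime ether sat far off at the other end of the ring, so start and end were judged almost equal in energy. At the transition state the forecaster pictured N4 pyramidalising, its lone pair cut off from the carbonyl, and the axis stretching to almost a single bond.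

At the outset C6 stands on the side of O7, and at the finish C3 does. C6 and C3 are alike in the drawing, so any gap between the ends comes from the shape of the rest. The potential approximates ωB97M-V/def2-TZVPD. The dihedral angle O7-C1-N4-C6 moves from about 0° through 65° at the top to about 165°. Energies are gas-phase electronic energy, measured from the starting form, unless noted. The turn demands a climb of 17.1 kcal/mol in electronic energy to the saddle point and carries a free energy barrier of 16.9 kcal/mol at 298 K (low modes after Grimme). One starting conformer stands behind the barrier. The guess for the barrier in electronic energy, 14.5 kcal/mol, lay 2.6 kcal/mol too low. End minus start comes to 0.1 kcal/mol in electronic energy, and the two count as level. In free energy at 298 K the end lies at -0.1 kcal/mol against the start. C1-N4 runs from 1.36 Å through 1.42 Å at the top to 1.35 Å. For the axis at the transition state the forecast came to 1.45 Å, 0.03 Å too long. At the outset the angle sum at N4 is 359°, at the top about 340°, at the finish 360°. The tilt about C1-C2, counted from flat, is about 15° at the outset, about 0° at the top and about 20° at the finish. At the top both groups on N4 lean toward O7, one on each face of the carbonyl plane. Only one of the two ways over the top was calculated.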